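`C[C:3](C)=[CH:2][N+](=O)[O-].CC(C)[C:1](=[O:6])[O:4][OH:9]>>C[C:3]1(C)[C@@H:2]([N+](=O)[O-])[O:9]1.CC(C)[C:1]([OH:6])=[O:4]`

`C[C:3](C)=[CH:2]C(F)(F)F.CC(C)[C:1](=[O:6])[O:4][OH:9]>>C[C:3]1(C)[C@H:2](C(F)(F)F)[O:9]1.CC(C)[C:1]([OH:6])=[O:4]`

The two reactions drawn here belong to one class: read from left to right, each is an epoxidation of an alkene by a peracid (the Prilezhaev reaction).

Both reactions use the same peracid, `CC(C)[C:1](=[O:6])[O:4][OH:9]`. In this peracid, C1 is the carbonyl carbon: it bears an isopropyl group, the doubly bonded O6 and the singly bonded O4, and the peroxy chain runs from O4 through O9 to H9. The alkene in each member has a carbon-carbon double bond between C3 and C2; C3 carries two methyl groups, and C2 carries one hydrogen and one further group. That further group is the one change between the two reactions. In the nitro member, the nitrogen of a nitro group is bonded to C2; in the trifluoromethyl member, a carbon bearing three fluorine atoms is bonded to C2. The changed group thus sits directly on an atom that receives a new bond to oxygen. In both members three bonds form, C3-O9, C2-O9 and H9-O6, and two break, O9-H9 and O9-O4. C3-C2 drops to a single bond, O4-C1 rises to a double bond and C1-O6 drops to a single bond. Each reaction gives two products. One is an epoxide, a three-membered ring of two carbons and one oxygen. Its ring atoms are C2, C3 and O9, with the two methyl groups on C3 and the changed group on C2. The other product, common to both members, is the carboxylic acid `CC(C)[C:1](=[O:4])[OH:6]`, in which C1 bears the isopropyl group, O4 and the hydroxyl oxygen O6 with the former H9.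

The energies in both media rest on the geometries optimised in the gas phase; the kind of energy and the level stay the same throughout: electronic energy, at B3LYP-D3(BJ)/def2-SVP; no lower barrier is named where the two lie within 1.0 kcal/mol; the two barriers have the same kind of zero: the separated molecules. The nitro member comes to a barrier of 15.4 kcal/mol in the gas phase, the trifluoromethyl member to one of 13.2 kcal/mol: the two lie 2.2 kcal/mol apart, and the trifluoromethyl member has the lower barrier. In a conductor-like polarizable continuum model of acetonitrile, the nitro member has a barrier of 15.1 kcal/mol and the trifluoromethyl member one of 11.0 kcal/mol; between the two lies a gap of 4.1 kcal/mol, the trifluoromethyl member being the lower. Set against the gas phase, the conductor-like model of acetonitrile moves the nitro member's barrier by -0.3 kcal/mol and the trifluoromethyl member's by -2.2 kcal/mol; the gap, the trifluoromethyl member's barrier less the nitro member's, goes from -2.2 kcal/mol to -4.1 kcal/mol: a move of 1.9 kcal/mol. With 539 pairs of 397 reactions of this class counted, a single barrier moves by a median of 1.7 kcal/mol, the gap of a pair by a median of 0.5 kcal/mol, signs left aside; eight of ten gaps stay within 1.3 kcal/mol; 380 of the pairs have a gap that is called in the gas phase: in the conductor-like model of acetonitrile the order is kept in 320 of these, turned round in 3 and too close to call in 57; this pair is among those counted. For a further pair of this class, the gap in the gas phase carries over to the conductor-like model of acetonitrile as it is, within 1.3 kcal/mol in eight cases of ten; a barrier by itself moves by 1.7 kcal/mol in the median, at least twice as far as a gap (0.5 kcal/mol); these numbers leave aside how near the continuum model comes to the truth. With 1.9 kcal/mol, the move of this pair's gap lies beyond the allowance of 1.3 kcal/mol; the pair's order holds: the trifluoromethyl member has the lower barrier in the gas phase and in the conductor-like model of acetonitrile.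

How often such an estimate holds was counted on some computed cases of the class; for further cases it may hold less often.

Outside that comparison, on the same geometries, ωB97M-V/def2-TZVP gives gas-phase barriers of 27.8 kcal/mol for the nitro member and 26.5 kcal/mol for the trifluoromethyl member, though it may overshoot there.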